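`CO[B:4](OC)[CH2:2][C:6]#[CH:7].COC[CH:8]=[O:3]`

C7-C8 has to form, B4-O3 has to form and C2-B4 has to break in the reaction `CO[B:4](OC)[CH2:2][C:6]#[CH:7].COC[CH:8]=[O:3]>>COC[C@@H:8]([CH:7]=[C:6]=[CH2:2])[O:3][B:4](OC)OC`. As drawn, from left to right, this step is a propargylboration of an aldehyde, in which the far end of the triple bond takes the carbonyl carbon over a ring of six. On the left stands a boron compound: B4 carries two methoxy groups and the methylene carbon C2, and C2 is joined to C6 of a terminal alkyne, whose other carbon, C7, bears one hydrogen. Its partner is methoxyacetaldehyde, in which the carbonyl carbon C8 carries one hydrogen and a methoxymethyl group and is double-bonded to O3. On the right stands a single molecule. C7-C8 is a new bond, joining the terminal alkyne carbon to the carbonyl carbon. B4-O3 is a new bond as well, and C2-B4 is lost: boron passes from C2 to O3, and B4 on the right carries three oxygens. O3-C8 drops to a single bond. C6-C2 rises to a double bond, and C7-C6, triple on the left, is a double bond on the right; C2, C6 and C7 make up an allene with C6 at its centre and a methylene end at C2. C8 is a stereocentre as drawn, bearing hydrogen, the methoxymethyl group, O3 and C7. The energies are electronic, in the gas phase; a reaction energy is the difference between the separate, relaxed molecules of the two sides; both levels are run on one set of geometries, from B3LYP-D3(BJ)/def2-SVP. This step's reaction energy is -48.3 kcal/mol at M06-2X/def2-TZVP and -46.6 kcal/mol at ωB97M-V/def2-TZVP: the reaction energy shifts by +1.7 kcal/mol. In this class, with 34 steps counted, the shift has its median at +1.7 kcal/mol; +1.4 kcal/mol to +2.3 kcal/mol holds eight of ten; this step is among those counted and lies inside that span. On a further step of the class, the estimate of the reaction energy at ωB97M-V/def2-TZVP is the value at M06-2X/def2-TZVP plus 1.7 kcal/mol, with a margin of 0.6 kcal/mol, that span's farthest reach from its median; the margin tells how well the one level can stand in for the other in this class, not how accurate either is. Worked on this step, -48.3 kcal/mol plus 1.7 kcal/mol makes -46.6 kcal/mol: the value at ωB97M-V/def2-TZVP, to the tenth.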